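`CO[C:7]1=[CH:8][CH:2]=[CH:6][CH2:1][S:4](=O)(=O)[CH2:3]1>>CO[C:7](/[CH:8]=[CH:2]\[CH:6]=[CH2:1])=[CH2:3].O=[S:4]=O`

`CC(C)(C)[C:7]1=[CH:8][CH:2]=[CH:6][CH2:1][S:4](=O)(=O)[CH2:3]1>>CC(C)(C)[C:7](/[CH:8]=[CH:2]\[CH:6]=[CH2:1])=[CH2:3].O=[S:4]=O`

Read from left to right, both reactions drawn here are of one class: each is a cheletropic loss of sulfur dioxide from a 2,7-dihydrothiepine 1,1-dioxide to a hexa-1,3,5-triene whose middle double bond is cis along the chain.

The same ring stands in the methoxy member and the tert-butyl member: seven atoms, one of them a sulfur that carries two oxygens. Going round from the sulfur, S4 is joined to C1, C1 to C6, C6 to C2, C2 to C8, C8 to C7, C7 to C3, and C3 back to S4. C6-C2 and C8-C7 are the two ring double bonds, and C1 and C3 are the two methylene carbons on the sulfur. Two bonds break, C1-S4 and C3-S4, and the sulfur leaves with its two oxygens. No bond forms between atoms that were apart. C1-C6, C2-C8 and C7-C3 each rise to a double bond, while C6-C2 and C8-C7 each drop to a single bond. The one change from member to member is the group on C7: methoxy in one, tert-butyl in the other. C7 keeps all its neighbours and stands directly next to C3, one end of the breaking C3-S4 bond. Each reaction gives two products: sulfur dioxide and an open chain of six carbons running from C1 through C6, C2, C8 and C7 to C3, with the group still on C7.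

Two barriers that lie 1.0 kcal/mol or less apart count as too close to call; the zero of both barriers is the reactant at its lowest located minimum; no structure is optimised anew in the solvent model: the geometries are the gas-phase ones; electronic energy and the level B3LYP-D3(BJ)/def2-SVP hold for every barrier here. The barriers in the gas phase are 17.4 kcal/mol for the methoxy member and 20.2 kcal/mol for the tert-butyl member; between the two lies a gap of 2.8 kcal/mol, the methoxy member being the lower. The methoxy member's barrier stands at 17.7 kcal/mol and the tert-butyl member's at 20.9 kcal/mol in a conductor-like polarizable continuum model of toluene: the methoxy member has the lower one, by 3.2 kcal/mol. The methoxy member's barrier moves by +0.3 kcal/mol from the gas phase to the conductor-like model of toluene, the tert-butyl member's by +0.7 kcal/mol: the gap (the tert-butyl member's barrier less the methoxy member's) goes from +2.8 kcal/mol to +3.2 kcal/mol and so moves by 0.4 kcal/mol. Among 128 counted pairs that 92 reactions of the class form, the sizes of the moves have these medians: 0.7 kcal/mol for a barrier, 0.1 kcal/mol for a gap; for eight of ten gaps the move is 0.3 kcal/mol or less; among the 67 pairs with a called gap in the gas phase the order is the same in the conductor-like model of toluene for 61, the other way round for none and too close to call for 6; the count holds this pair too. With a further pair of the class in view, what the gap is in the gas phase serves as the estimate in the conductor-like model of toluene, and 0.3 kcal/mol is what eight of ten keep within; a single barrier is another matter: its median move, 0.7 kcal/mol, is at least twice the gap's, 0.1 kcal/mol; these numbers are on the change of medium alone, not on how true the continuum model is. This pair's own move of the gap, 0.4 kcal/mol, lies beyond the 0.3 kcal/mol of eight in ten; the order of the two holds, with the methoxy member the lower in the gas phase as in the conductor-like model of toluene.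

How often such an estimate holds was counted on some computed cases of the class; for further cases it may hold less often.

The gas-phase barriers are better taken from ωB97M-V/def2-TZVP, which on the same geometries gives 34.6 kcal/mol for the methoxy member and 37.3 kcal/mol for the tert-butyl member.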